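Question: following `COC(=O)[N:4]=[N+:7]=[N-:9].Fc1ccccc1[C:1]#[CH:2]>>COC(=O)[n:4]1[n:7][n:9][c:1](-c2ccccc2F)[cH:2]1` from the reactant end to the product end, where does the transition state lie, and in what order do the new bonds change?

The bonds to be made are N4-C2 and N9-C1; the drawing shows two bonds forming and none breaking. N4 is the azide nitrogen that carries the ester group, N7 is the central nitrogen with the formal positive charge, and N9 is the terminal nitrogen with the formal negative charge. C1 is the alkyne carbon that carries the fluorophenyl ring, and C2 is the terminal alkyne carbon with its hydrogen. In the product N4 is bonded to C2 and N9 to C1. The product holds a five-membered ring of three nitrogens and two carbons. The ester group stays on N4 and the fluorophenyl ring stays on C1. C2-C1 is drawn triple in the alkyne and N7-N9 double in the azide, and each of them stands in the ring of the product.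

As drawn, from left to right, this step is a 1,3-dipolar cycloaddition of an azide to an alkyne.

The path can now be followed. What follows is electronic energy at B3LYP-D3(BJ)/def2-SVP in the gas phase, with each barrier counted from the complex of the two partners, wherever nothing else is named. Bond orders are Wiberg bond orders in the IAO basis. The atoms to watch are N4 and C2, then N9 and C1. The point at 4% of the stretch of the path in which the bonds change has an electronic energy at B3LYP-D3(BJ)/def2-SVP in the gas phase of 16.9 kcal/mol above the complex of the two partners, with 2.37 Å for N4-C2 (bond order 0.08), 2.65 Å for N9-C1 (0.06).

Where does the transition state lie? The transition state is reached at 34% of the stretch of the path in which the bonds change. How high is the climb to that point? The calculation puts it at a 22.8 kcal/mol barrier at B3LYP-D3(BJ)/def2-SVP in the gas phase, in electronic energy, above the complex of the two partners. Beside that stands a 27.2 kcal/mol barrier at ωB97M-V/def2-TZVP//B3LYP-D3(BJ)/def2-SVP in the gas phase, in electronic energy, above the complex of the two partners.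

How far have the two forming bonds got there? At the transition state the two forming bonds stand, on average, at 23% of their change in bond order; under 40% counts as early and over 60% as late, so it is early; the per cent of the stretch measures something else, the place on the way. Which of N4-C2 and N9-C1 has come further at the transition state? At the transition state, N4-C2 and N9-C1 are about equally far along.

Do N4-C2 and N9-C1 change together along the path, or one after the other? Along the path N4-C2 and N9-C1 change together. At what point of the stretch is each of them half changed? N4-C2 is half changed at 55% of the stretch of the path in which the bonds change, and N9-C1 is half changed at 59% of that stretch.

Then N4, C2, N9 and C1 are the atoms to look at again. The point at 75% of the stretch of the path in which the bonds change has an electronic energy at B3LYP-D3(BJ)/def2-SVP in the gas phase of 6.4 kcal/mol below the complex of the two partners, with 1.68 Å for N4-C2 (bond order 0.88), 1.74 Å for N9-C1 (0.86). At 75% of that stretch the path is not yet at its end: the energy there lies 50.5 kcal/mol above the minimum at the product end of the path. The step has a -56.9 kcal/mol reaction energy at B3LYP-D3(BJ)/def2-SVP in the gas phase, in electronic energy, between the minima at the two ends of the path.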